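`C=C[C:4]#[N+:7][O-:8].FC(F)(F)/[N:6]=[CH:3]/c1ccccc1`

The bonds that have to be made are C4-N6 and O8-C3, in the reaction `C=C[C:4]#[N+:7][O-:8].FC(F)(F)/[N:6]=[CH:3]/c1ccccc1>>C=C[C:4]1=[N:7][O:8][C@H:3](c2ccccc2)[N:6]1C(F)(F)F`. As drawn, from left to right, this step is a 1,3-dipolar cycloaddition of a nitrile oxide to an imine.

The left side holds two molecules. The nitrile oxide `C=C[C:4]#[N+:7][O-:8]` offers a chain of three reacting atoms, C4, N7 and O8. C4 is triply bonded to N7, N7 carries a formal positive charge, and O8, singly bonded to N7, carries a formal negative one. C4 has one other substituent, a vinyl group, and none of the bonds of that group stands among those that change. The imine `FC(F)(F)/[N:6]=[CH:3]/c1ccccc1` brings the other two reacting atoms, N6 and C3, joined by a double bond. N6 bears a trifluoromethyl group. C3 bears a phenyl ring and a hydrogen.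

C4-N6 joins the carbon end of the nitrile oxide to the nitrogen of the imine, and O8-C3 joins its oxygen end to the imine carbon. Both new bonds form in the same step. Each of them links two differently substituted ends. C4-N6 runs between a carbon that bears the vinyl group and a nitrogen that bears the trifluoromethyl group. O8-C3 runs between an oxygen with no other substituent and a carbon that bears the phenyl ring.

No pair of atoms bonded on the left is left unbonded on the right, so nothing is drawn as breaking outright. N6-C3 drops to a single bond. C4-N7 is drawn as a triple bond on the left and as a double bond on the right. N7-O8 is drawn as a single bond on both sides.

The product `C=C[C:4]1=[N:7][O:8][C@H:3](c2ccccc2)[N:6]1C(F)(F)F` is drawn with no formal charges. As drawn, it holds a five-membered ring that runs C4, N7, O8, C3, N6 and back to C4. The vinyl group remains on C4 and the trifluoromethyl group on N6. C3 now carries four different substituents, O8, N6, the phenyl ring and the hydrogen, and it is drawn with a defined configuration. At the saddle point the reacting atoms form a ring of five atoms.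

At B3LYP-D3(BJ)/def2-SVP in the gas phase: electronic energies, counted from the complex of the two partners; a bond's progress is the share made of its change in Wiberg bond order between the path's two ends. 15.9 kcal/mol is the barrier, -22.8 kcal/mol the reaction energy. The saddle point in numbers: C4-N6 2.02 Å (bond order 0.35) and O8-C3 2.27 Å (bond order 0.23). 29%: so far, on the mean, the two forming bonds have come at the saddle point; over 35 steps of the class, computed alike, the median is 24%, and the middle eight tenths run from 20% to 27%: this step lies over the upper end of that span. Of these steps the half with a reaction energy of -33.2 kcal/mol or under has its saddle points at a median of 23%, the other half at 25%: in this class the bonds have come less far at the saddle points of the more downhill steps; this step is of the less downhill half. Its class beside two others computed alike, in the order of their median reaction energies; each gives that median and the median of how far the bonds have come at the saddle points: a gas-phase four-centre addition of a single alcohol molecule across the two carbons of a ketene, 30 steps: -38.7 kcal/mol, 46%; this step's class, 35 steps: -33.2 kcal/mol, 24%; a 1,3-borotropic shift of an allylboron compound, 135 steps: +4.5 kcal/mol, 54%. Within 4 points of the median of this step's class: there lie eight of ten or more of its steps, and so much a next step of the class has to allow for; less far the more downhill that next step is. With the geometries unchanged, a better level, ωB97M-V/def2-TZVP, gives this step a reaction energy of -31.3 kcal/mol. At ωB97M-V/def2-TZVP the median reaction energy for this step's class would be about -41 kcal/mol in place of -33.2 kcal/mol.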